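The bonds to make and to break can be read from the drawing: `O=C1CC[N+:6](=[CH2:9])[N-:8]1.c1cc([C:4]#[CH:1])ccn1>>O=C1CC[N:6]2[CH2:9][CH:1]=[C:4](c3ccncc3)[N:8]12`. The step drawn here, read from left to right, is a 1,3-dipolar cycloaddition of an azomethine imine to an alkyne.

C9-C1 and N8-C4 are the two bonds that have to be made. Nothing has to break outright: C9-N6 drops to a single bond, and C1-C4 drops to a double bond.

The azomethine imine is built on a five-membered ring of N6, N8, a carbonyl carbon and two methylene carbons. N8 carries the negative formal charge and is bonded to N6 and to the carbonyl carbon. N6 carries the positive formal charge and holds C9, a methylene end outside the ring, by a double bond. The alkyne is terminal: C1 carries one hydrogen, and C4 carries a pyridine ring, joined through the ring carbon para to the pyridine nitrogen.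

In the product, N6 and N8 are both neutral. The new ring holds five atoms, N6, C9, C1, C4 and N8, and shares the nitrogen-nitrogen bond with the ring that carries the carbonyl group. C9 is a ring methylene between N6 and C1, and C4 is bonded to both N8 and the pyridine ring.

All barriers rest on electronic energies from B3LYP-D3(BJ)/def2-SVP; nothing was optimised in a solvent model: the gas-phase geometries are kept, and the energy in such a model is computed on them as they are; every barrier is taken from the separated molecules. This step's barrier is 2.8 kcal/mol in the gas phase and 4.6 kcal/mol in a conductor-like polarizable continuum model of toluene: a change of +1.8 kcal/mol. In the class as counted, 187 steps, the median of the shifts is +1.7 kcal/mol, and +1.0 kcal/mol to +3.0 kcal/mol is the span of eight in ten; this step belongs to those counted and lies within that span. As for a further step of this class, the barrier in the gas phase plus 1.7 kcal/mol serves as the estimate of the one in the conductor-like model of toluene, plus or minus 1.3 kcal/mol, the span's greatest distance from the median; that margin is on the change of medium alone; at 1.3 kcal/mol the margin is over half of the median's 1.7 kcal/mol: the rule says which way the barrier shifts rather than how far. This step's barrier by the rule is 2.8 kcal/mol plus 1.7 kcal/mol, which is 4.5 kcal/mol; in the conductor-like model of toluene the calculation finds 4.6 kcal/mol, a distance of 0.1 kcal/mol, inside the margin; without the 1.7 kcal/mol of the rule the gap is 1.8 kcal/mol.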